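Six atoms make up the ring in which the bonds change, and the reaction as drawn labels them: `Br[C:5]([CH:6]=[CH2:8])=[CH2:7].C[C:3](C1CC1)=[S:1]>>C[C@:3]1(C2CC2)[CH2:8][CH:6]=[C:5](Br)[CH2:7][S:1]1`. As drawn, from left to right, this step is a hetero-Diels-Alder reaction of a diene with a thiocarbonyl compound. The ring runs through C3, S1, C7, C5, C6 and C8. On the diene side, C7 and C8 are the two methylene ends, and bromine stands on C5. In the other partner, S1 is double-bonded to C3, which carries a methyl group and a cyclopropyl group. Two bonds form, C8-C3 and C7-S1. C3-S1 drops to a single bond, C5-C7 drops to a single bond and C8-C6 drops to a single bond, while C6-C5 rises to a double bond. The transition state is endo, with the cyclopropyl group as the reference.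

How high is the barrier of this step? From which starting point is it counted, and how far does the number move when the level of theory changes?

The level is ωB97M-V/def2-TZVP//B3LYP-D3(BJ)/def2-SVP in the gas phase, the energies are given in electronic energy and a barrier is counted from the separated molecules, unless something else is named. The step has a barrier of 15.3 kcal/mol above the separated molecules, in electronic energy at ωB97M-V/def2-TZVP//B3LYP-D3(BJ)/def2-SVP in the gas phase.

The two partners can also settle into a complex at the reactant end of the path, and that minimum is a starting point of its own. The same saddle point then has a barrier of 19.0 kcal/mol above the complex of the two partners, in electronic energy at ωB97M-V/def2-TZVP//B3LYP-D3(BJ)/def2-SVP in the gas phase. How far apart do the two starting points lie at the level used for the geometries? Counted from the complex of the two partners the barrier in electronic energy at B3LYP-D3(BJ)/def2-SVP in the gas phase is 5.3 kcal/mol higher than counted from the separated molecules. The depth of the complex is no sharp number here: in a double-zeta basis close partners borrow each other's basis functions, and that lowers both the complex and the transition state by a few kcal/mol against the separated molecules.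

Now the level of theory. The geometries stay the same from here on, and only the energy calculation on them changes. The barrier in electronic energy above the separated molecules in the gas phase, always with the saddle point and the minima on both sides as optimised at B3LYP-D3(BJ)/def2-SVP, comes to 8.7 kcal/mol at B3LYP-D3(BJ)/def2-SVP, 12.3 kcal/mol at B3LYP-D3(BJ)/def2-TZVP, 14.6 kcal/mol at M06-2X/def2-TZVP and 15.3 kcal/mol at ωB97M-V/def2-TZVP. For the first comparison with the geometry's own level, going from B3LYP-D3(BJ)/def2-SVP to B3LYP-D3(BJ)/def2-TZVP//B3LYP-D3(BJ)/def2-SVP, in electronic energy in the gas phase, raises the barrier, counted from the separated molecules, by 3.6 kcal/mol. For the second, going from B3LYP-D3(BJ)/def2-SVP to M06-2X/def2-TZVP//B3LYP-D3(BJ)/def2-SVP, in electronic energy in the gas phase, raises the barrier, counted from the separated molecules, by 5.9 kcal/mol.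

The step leads to `C[C@:3]1(C2CC2)[CH2:8][CH:6]=[C:5](Br)[CH2:7][S:1]1`, a six-membered ring holding S1, with bromine on C5.

The path has a reaction energy of -26.8 kcal/mol between the minima at the two ends of the path, in electronic energy at B3LYP-D3(BJ)/def2-SVP in the gas phase.

The step has a reaction energy of -30.6 kcal/mol between the minima at the two ends of the path, in electronic energy at ωB97M-V/def2-TZVP//B3LYP-D3(BJ)/def2-SVP in the gas phase.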